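`C/[N:6]=[N+:9](\C)[N-:5]C(=O)C(F)(F)F.FC(F)[C:2]#[CH:8]`

The bonds to make in this reaction are N6-C8 and N5-C2: `C/[N:6]=[N+:9](\C)[N-:5]C(=O)C(F)(F)F.FC(F)[C:2]#[CH:8]>>C[N:6]1[N:9](C)[N:5](C(=O)C(F)(F)F)[C:2](C(F)F)=[CH:8]1`. The step drawn here, read from left to right, is a 1,3-dipolar cycloaddition of an azimine to an alkyne.

What are you looking at on the left? The molecule `C/[N:6]=[N+:9](\C)[N-:5]C(=O)C(F)(F)F` is the azimine, a chain of three nitrogens, N6, N9 and N5. N6 is joined to N9 by a double bond, and the formal charges are drawn on the chain: plus on N9, minus on N5. The other partner, `[CH:8]#[C:2]C(F)F`, is the alkyne, with a triple bond between C2 and C8.

What sits on the reacting atoms? N6 carries a methyl group, and N9, the middle nitrogen, carries a methyl group as well. N5 carries a trifluoroacetyl group: it is joined to N5 through its carbonyl carbon, and that carbonyl carbon bears the trifluoromethyl group. C2 carries a difluoromethyl group, and C8 carries a single hydrogen.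

Which atom goes to which? N6, the end of the chain with the methyl group, bonds to C8, the carbon with the hydrogen. N5, the end with the trifluoroacetyl group, bonds to C2, the carbon with the difluoromethyl group. So each end of the nitrogen chain meets one carbon of the alkyne, in the same step.

And the bonds already there? N6-N9 drops to a single bond. C8-C2 goes from the triple bond of the alkyne to a double bond. N9-N5 is drawn as a single bond on both sides of the arrow. Nothing breaks outright: each nitrogen of the chain stays bonded to its neighbour.

On the right, `C[N:6]1[CH:8]=[C:2](C(F)F)[N:5](C(=O)C(F)(F)F)[N:9]1C` is a ring of five atoms, running N6, N9, N5, C2, C8 and back to N6. The formal charges of the chain are gone from the drawing, and each substituent stays on its atom.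

Between the two ends lies one saddle point, where the reacting atoms form a ring of five atoms. How far along the path does that saddle point lie, and where does it stand among the steps of its class?

A bond's progress is the share made of its change in Wiberg bond order from end to end of the path; the energies, electronic, in the gas phase, at B3LYP-D3(BJ)/def2-SVP, count from the complex of the two partners. This step's barrier is 12.6 kcal/mol and its reaction energy -59.3 kcal/mol. The saddle point has N6-C8 at 2.08 Å (bond order 0.37) and N5-C2 at 2.22 Å (bond order 0.27). 30%: so far, on the mean, the two forming bonds have come at the saddle point; over 158 steps of the class, computed alike, the median is 30%, and the middle eight tenths run from 28% to 32%: this step lies inside that span. These steps split at their median reaction energy, -51.5 kcal/mol: the more downhill half has its saddle points at a median of 29%, the other half at 30%: within a point of each other: in this class the two halves do not part; this step is of the more downhill half. From class to class: of the 87 classes computed alike, the third whose median reaction energies are the most downhill (-107.9 kcal/mol to -31.5 kcal/mol) has its classes' saddle points at a median of 27%, the middle third 39%, the third at the uphill end (-9.5 kcal/mol to +39.7 kcal/mol) 51%; this step's class, at -51.5 kcal/mol, is of the first third; for related steps textbooks know this direction, the more downhill the earlier the saddle point, as the Hammond postulate. On a next step of this step's class allow for 2 points to either side of the class's median: eight of ten or more of its steps lie within that.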